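Take the reactant end of the path, where no bond has started to change and everything is still one neutral molecule, and read the reaction as drawn from there: `C[Si](C)(C)O[CH2:4][CH2:3][O:6][C:5](C)=[O:7]>>C[C:5]([OH:7])=[O:6].C[Si](C)(C)O[CH:4]=[CH2:3]`. The step drawn here, read from left to right, is an ester pyrolysis (syn elimination of an acid from a carboxylic or carbonic ester).

The starting material, `C[C:5](=[O:7])[O:6][CH2:3][CH2:4]O[Si](C)(C)C`, is an acetate ester of a two-carbon chain that ends in a silyl ether, and it pays to go through it atom by atom. C3 and C4 are two methylene carbons joined to each other. C3 bears two hydrogens and the ester oxygen O6. C4 bears two hydrogens, one of them H4, and the oxygen of the trimethylsilyl ether, so a silicon with three methyl groups stands one atom away from C4. O6 is joined to C5, the carbonyl carbon of the acetyl group, and C5 bears a methyl group and the carbonyl oxygen O7. That is all the decoration at the reacting atoms: the silyloxy group on C4, the methyl group on C5, and nothing beyond hydrogen and O6 on C3.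

Now the bookkeeping, as a chemist does it with a pencil on the drawn structures. One new bond forms, H4-O7: the hydrogen leaves carbon and lands on the carbonyl oxygen. Two bonds break, H4-C4 and C3-O6, and C3-O6 is the one that cuts the molecule in two. C4-C3 rises to a double bond. O6-C5 rises to a double bond, and C5-O7 drops to a single bond. At the saddle point the reacting atoms form a ring of six atoms: H4, C4, C3, O6, C5 and O7.

Two molecules come off the product end of the path. One is acetic acid, `C[C:5](=[O:6])[OH:7]`, in which O7 bears the former H4 and O6 has become the carbonyl oxygen. The two oxygens of the acetyl group have traded jobs. The other is the trimethylsilyl vinyl ether, `[CH2:3]=[CH:4]O[Si](C)(C)C`, with the silyloxy group still on C4 and C3 as the methylene end of the alkene. The silicon, its three methyl groups and the methyl group on C5 stand outside the list of changing bonds.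

At B3LYP-D3(BJ)/def2-SVP in the gas phase: electronic energies, counted from the minimum at the reactant end of the path; a bond's progress is the share made of its change in Wiberg bond order between the path's two ends. This step's barrier is 49.4 kcal/mol and its reaction energy +4.8 kcal/mol. At the saddle point H4-O7 measures 1.34 Å (bond order 0.34), H4-C4 measures 1.30 Å (bond order 0.48) and C3-O6 measures 2.02 Å (bond order 0.36).

At the saddle point the three forming and breaking bonds have come 51% of their way on the mean; its class, 68 steps computed alike, has a median of 53%, with eight of ten from 50% to 55%: this step lies at the lower edge of that span, within a point of its end. Of these steps the half with a reaction energy of +9.2 kcal/mol or under has its saddle points at a median of 52%, the other half at 54%: 2 points apart, the less uphill half the less far along, but step by step the tie is weak (a correlation of +0.36 between reaction energy and progress; under +0.50): in this class the two halves do not part clearly; this step is of the less uphill half. Beside two other classes computed alike, from the most downhill on, each with its median reaction energy and the median of how far the bonds have come at its saddle points: a 1,3-dipolar cycloaddition of a nitrile oxide to an alkene, 1,474 steps: -34.6 kcal/mol, 26%; a four-electron ring opening of a 2H-oxete, 210 steps: -27.6 kcal/mol, 48%; this step's class, 68 steps: +9.2 kcal/mol, 53%. On a next step of this step's class allow for 3 points to either side of the class's median: eight of ten or more of its steps lie within that. At the more reliable ωB97M-V/def2-TZVP the median reaction energy for the 1,3-dipolar cycloaddition of a nitrile oxide to an alkene would be about -45 kcal/mol in place of -34.6 kcal/mol.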